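In `C[C:1]1=[CH:4][CH:3]=[CH:7]C1.N#C[C:6]#[CH:5]>>C[C@:1]12C[C@H:7]([CH:3]=[CH:4]1)[C:6](C#N)=[CH:5]2` the bonds to make are C1-C5 and C7-C6, and none is cut outright. The step drawn here, read from left to right, is a Diels-Alder reaction with an alkyne as the dienophile. The first molecule on the reactant side is a cyclopentadiene, a five-membered carbon ring with its double bonds at C1-C4 and C3-C7 and a methyl group on C1. The second is cyanoacetylene, whose triple bond C5-C6 carries a hydrogen on C5 and a cyano group on C6. The ends of the diene are C1 and C7; the ends of the alkyne are C5 and C6. C1, the carbon with the methyl group, bonds to C5, the carbon with the hydrogen. C7, which bears a hydrogen, bonds to C6, the carbon with the cyano group. A new six-membered ring closes through C1, C4, C3, C7, C6 and C5. C1-C4 drops to a single bond, as does C3-C7, and C4-C3 rises to a double bond. C5-C6 drops from triple to double. The product side holds one bicyclic molecule, a norbornadiene, in which the methylene carbon of the old ring is a one-atom bridge spanning C1 and C7. The methyl and cyano groups stand on C1 and C6, with C5 between them, and C1 and C7 are drawn as stereocentres. Both reaction energies are taken between the separate, relaxed molecules of the two sides, the reactant side's energy being taken off the product side's; the level is B3LYP-D3(BJ)/def2-SVP in the gas phase, for geometries and harmonic frequencies too; throughout this class two molecules become one; free energies are for ideal gases at 298.15 K, each species at 1 atm. This step has an electronic reaction energy of -37.5 kcal/mol; in free energy it stands at -20.7 kcal/mol: a correction of +16.8 kcal/mol. By itself the entropy term is +13.7 kcal/mol: of two molecules' translation and rotation only one molecule's is left in the product; the remaining +3.1 kcal/mol of the correction comes from zero-point energy and thermal enthalpy. For the 22,021 computed steps of whatever class in which two molecules become one, the largest with 28 non-hydrogen atoms, the middle one of the corrections is +18.1 kcal/mol; four in five stay between +16.1 kcal/mol and +19.7 kcal/mol; where no class is known, add 18.1 kcal/mol to the electronic reaction energy and keep a margin of 2.0 kcal/mol. That count is mostly of cycloadditions, though, and a whole class of any kind can lie outside its margin, often at about 15 kcal/mol. Set apart as this class, 121 counted steps show a median correction of +16.6 kcal/mol, with +15.6 kcal/mol to +19.0 kcal/mol for four in five; this step lies inside that range. The reaction energy in free energy of a further step of this class is estimated by its electronic reaction energy plus 16.6 kcal/mol, the margin being 2.4 kcal/mol, as far as that range reaches from the median; neither margin says how accurate a reaction energy is at this level: each measures the spread of the correction. On this step, by the count of molecules alone, -37.5 kcal/mol plus 18.1 kcal/mol gives -19.4 kcal/mol, 1.3 kcal/mol from the computed -20.7 kcal/mol: inside the count's margin of 2.0 kcal/mol. With the class known, -37.5 kcal/mol plus 16.6 kcal/mol comes to -20.9 kcal/mol, which leaves 0.2 kcal/mol to the computed -20.7 kcal/mol, inside the class's margin of 2.4 kcal/mol; the nearer estimate is the class's.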